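`C=C/[CH:6]=[N+:5](/C)[O-:2].c1coc([C:9]#[CH:7])c1`

C6 carries a vinyl group and a hydrogen and is double-bonded to N5. N5 bears a methyl group and the formally negative oxygen O2, and it holds the formal positive charge. In the partner, C9 of the triple bond is attached to a furan ring at the ring carbon next to the furan oxygen, and C7 is the terminal carbon with its hydrogen. The reaction as drawn is `C=C/[CH:6]=[N+:5](/C)[O-:2].c1coc([C:9]#[CH:7])c1>>C=C[C@H:6]1[N:5](C)[O:2][C:9](c2ccco2)=[CH:7]1`. The step drawn here, read from left to right, is a 1,3-dipolar cycloaddition of a nitrone to an alkyne. Two bonds form, C6-C7 and O2-C9, and they close a five-membered ring made of C6, N5, O2, C9 and C7. C6-N5 drops to a single bond. In the product a double bond joins C7 and C9, C9 keeps the furan ring and C6 keeps the vinyl group.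

For the electronic barrier, the forecaster reasoned that the alkyne would have to bend out of linearity, which should demand somewhat more activation than an alkene partner would. It reasoned that conjugation with the vinyl group should lower the reactivity of the nitrone a little. The furan ring on C9 was thought to help somewhat. For the reaction energy, the forecaster reasoned that exchanging a pi bond of the alkyne and the carbon-nitrogen pi bond for two sigma bonds should release energy. It argued, mistakenly, that the release should be smaller than with an alkene, since the ring would keep a double bond and the vinyl group would lose its conjugation with the nitrone; in fact addition to an alkyne generally releases more energy, and that conjugation is lost with either partner.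

How high does the path climb? The level is ωB97M-V/def2-TZVP//B3LYP-D3(BJ)/def2-SVP in the gas phase, the energies are given in electronic energy and a barrier is counted from the separated molecules, unless something else is named. The saddle point carries a barrier of 14.6 kcal/mol in electronic energy above the separated molecules at ωB97M-V/def2-TZVP//B3LYP-D3(BJ)/def2-SVP in the gas phase. The blind forecast of 21.0 kcal/mol for the barrier in electronic energy above the separated molecules at ωB97M-V/def2-TZVP//B3LYP-D3(BJ)/def2-SVP in the gas phase proved 6.4 kcal/mol too high. With zero-point energy included, the saddle point shows a barrier of 15.3 kcal/mol in electronic energy with zero-point energy above the separated molecules at ωB97M-V/def2-TZVP//B3LYP-D3(BJ)/def2-SVP in the gas phase. Enthalpy gives a barrier of 15.0 kcal/mol in enthalpy above the separated molecules at ωB97M-V/def2-TZVP//B3LYP-D3(BJ)/def2-SVP in the gas phase. Turning to free energy, the harmonic treatment gives a barrier of 27.5 kcal/mol in free energy (harmonic, 1 atm) above the separated molecules at ωB97M-V/def2-TZVP//B3LYP-D3(BJ)/def2-SVP in the gas phase. The treatment of low modes after Grimme gives each vibration an entropy between that of a harmonic oscillator and that of a free rotor, nearer the rotor the softer the vibration, while zero-point energy and enthalpy stay harmonic. That treatment yields a barrier of 28.6 kcal/mol in free energy (low modes after Grimme, 1 atm) above the separated molecules at ωB97M-V/def2-TZVP//B3LYP-D3(BJ)/def2-SVP in the gas phase. The molar standard state brings a barrier of 25.6 kcal/mol in free energy (harmonic, 1 M) above the separated molecules at ωB97M-V/def2-TZVP//B3LYP-D3(BJ)/def2-SVP in the gas phase. With the low modes after Grimme, the same standard state gives a barrier of 26.7 kcal/mol in free energy (low modes after Grimme, 1 M) above the separated molecules at ωB97M-V/def2-TZVP//B3LYP-D3(BJ)/def2-SVP in the gas phase.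

All of these count from the separated molecules. The reactant end of the path, however, is a complex of the two partners, a minimum of its own. Counted from that complex, the saddle point shows a barrier of 18.8 kcal/mol in electronic energy above the complex of the two partners at ωB97M-V/def2-TZVP//B3LYP-D3(BJ)/def2-SVP in the gas phase. The same zero, in harmonic free energy at the molar standard state, gives a barrier of 21.2 kcal/mol in free energy (harmonic, 1 M) above the complex of the two partners at ωB97M-V/def2-TZVP//B3LYP-D3(BJ)/def2-SVP in the gas phase.

The path between its two minima has a -41.4 kcal/mol reaction energy in electronic energy between the minima at the two ends of the path at ωB97M-V/def2-TZVP//B3LYP-D3(BJ)/def2-SVP in the gas phase. Beside it stands a -35.0 kcal/mol reaction energy in electronic energy between the minima at the two ends of the path at B3LYP-D3(BJ)/def2-SVP in the gas phase. The two sides as separate molecules show a -47.3 kcal/mol reaction energy in electronic energy between the separate, relaxed molecules of the two sides at ωB97M-V/def2-TZVP//B3LYP-D3(BJ)/def2-SVP in the gas phase. The blind forecast of -40.0 kcal/mol for the reaction energy in electronic energy between the separate, relaxed molecules of the two sides at ωB97M-V/def2-TZVP//B3LYP-D3(BJ)/def2-SVP in the gas phase proved 7.3 kcal/mol too high.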